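Both reactants, `CCOC(=O)c1ccc(-[c:7]2[n:8][s:3][c:5](=O)[o:4]2)cc1` and `O=[c:5]1[o:4][c:7](-c2ccc(Oc3ccccc3)cc2)[n:8][s:3]1`, carry the same five-membered heterocycle with an aryl ring attached to it. Around that heterocycle run C7, N8, S3, C5 and O4: C7 holds the aryl ring, C5 holds a carbonyl oxygen, and neither carbon bears any other group. The two members differ at the para position of the aryl ring, where one has an ethoxycarbonyl group and the other a phenoxy group. The changed group sits further off, on no atom that gains or loses a bond and next to none, with the aryl ring between it and C7. For the ethoxycarbonyl member the step is written `CCOC(=O)c1ccc(-[c:7]2[n:8][s:3][c:5](=O)[o:4]2)cc1>>CCOC(=O)c1ccc([C:7]#[N+:8][S-:3])cc1.O=[C:5]=[O:4]`. C7-O4 and S3-C5 break. C5-O4 rises to a double bond in the carbon dioxide that leaves. The aryl fragment keeps C7, N8 and S3, drawn with a triple bond from C7 to N8, a positive nitrogen and a negative sulfur.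

From these structures the forecaster reasoned that the change would act only at a distance, through the aryl ring. It pictured C7 taking on some positive character at the transition state. The forecaster argued that the lone pair of the phenoxy oxygen should stabilise that character, and that the ester group should destabilise it. The forecaster expected the reactants to be affected much less. It concluded that the phenoxy member would have the lower barrier. The forecaster reasoned that the effect would be damped over several bonds, and it guessed a figure for the gap.

What follows is electronic energy at ωB97M-V/def2-TZVP on geometries from B3LYP-D3(BJ)/def2-SVP in the gas phase wherever nothing else is named, with each barrier counted from the reactant at its lowest located minimum. On the direction of the effect, the blind forecast that the phenoxy member would have the lower barrier holds: the barrier in electronic energy above the reactant at its lowest located minimum at ωB97M-V/def2-TZVP//B3LYP-D3(BJ)/def2-SVP in the gas phase for the phenoxy member, 40.4 kcal/mol, is lower than that for the ethoxycarbonyl member, 42.2 kcal/mol. The blind forecast of 1.2 kcal/mol for the gap by which the phenoxy member would lie below the other, both barriers taken in electronic energy above the reactant at its lowest located minimum at ωB97M-V/def2-TZVP//B3LYP-D3(BJ)/def2-SVP in the gas phase, came out 0.6 kcal/mol too small, which counts as a hit. Read from one member to the other, the barrier in electronic energy above the reactant at its lowest located minimum at ωB97M-V/def2-TZVP//B3LYP-D3(BJ)/def2-SVP in the gas phase of the ethoxycarbonyl member lies 1.8 kcal/mol above that of the phenoxy member.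

The aryl ring stands on C7, and the bond to ask about there is C7-O4; then comes S3-C5, along with the charges on the atoms of both bonds. By bond order is meant the Wiberg bond order in the IAO basis, by charge the IAO charge, at B3LYP-D3(BJ)/def2-SVP. Across the pair, the two members are about the same in the share of its change in bond order that C7-O4 has made, the share of its change in bond order that S3-C5 has made, the charge on C7, the charge on S3, the charge on C5 and the charge on O4, all at the transition state. Within each member the two breaking bonds can be set against each other: C7-O4 is further along than S3-C5 at the transition state of the ethoxycarbonyl member, and at the transition state of the phenoxy member, S3-C5 is less advanced than C7-O4. As for the place of the saddle point on the path, the transition state is late in both members. The step ends with the two product molecules apart, and the reaction energy in electronic energy between the separate, relaxed molecules of the two sides at ωB97M-V/def2-TZVP//B3LYP-D3(BJ)/def2-SVP in the gas phase for the phenoxy member, 21.8 kcal/mol, and that for the ethoxycarbonyl member, 22.0 kcal/mol, are about the same. Finally, the barrier in electronic energy above the reactant at its lowest located minimum at B3LYP-D3(BJ)/def2-SVP in the gas phase for the phenoxy member, 33.4 kcal/mol, and that for the ethoxycarbonyl member, 34.2 kcal/mol, are about the same.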